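What did the forecaster have to go on? Only the drawn structures, the bonds that change, and the questions put to it; no number of any calculation.

What do the structures show? The reactant is `O=C[CH:8]([OH:6])[CH:4]=[O:5]`. C8 carries a hydroxyl group, O6 with its hydrogen H6, and two aldehyde groups, one of them C4 with H4 and O5. On the other side stand `[O+:5]#[C-:4]`, `[H][H]` and `O=C[CH:8]=[O:6]`. Three bonds break, C4-H4, O6-H6 and C8-C4, and one new bond, H6-H4, forms. The bond O6-C8 rises to a double bond, and C4-O5 rises to a triple bond.

How did the reasoning toward the barrier run? The forecaster reasoned that the electrons must rearrange on a large scale and that the two hydrogens would approach each other awkwardly. It thought that the second aldehyde group on C8 should help somewhat by weakening the bond from C8 to C4. The barrier was therefore expected to be high.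

What about the look of the transition state? The forecaster judged that the stability of the departing fragments should keep the saddle point from lying late. It concluded that the reorganisation of the bonds would stand near its middle, a central transition state.

And the two bonds to hydrogen? The forecaster expected the hydrogen on C4 to be far along in its transfer, with C4-H4 clearly stretched. It thought that the more polar O6-H6 would be stretched less.

The data set of Grambow, Pattanaik and Green reports no path followed down from this saddle point; it checked that the motion of the imaginary mode fits the bonds that change. The saddle point and the energies at B97-D3/def2-mSVP are the set's: electronic energies in the gas phase, each side as the set optimised it, the molecules of a side together as one complex. Ours, at B3LYP-D3(BJ)/def2-SVP on the set's geometries, are the bond orders (Wiberg, IAO basis), the IAO charges and any energy named at that level.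

Where are the atoms at the saddle point? The reacting atoms form a ring of five atoms: H6, O6, C8, C4 and H4. For the aldehyde hydrogen the optimised structures have C4-H4 measuring 1.12 Å in the reactant and C4-H4 measuring 1.63 Å at the transition state. On this length, the forecast of 1.45 Å for C4-H4 is 0.18 Å shorter than the calculated value.

What of the hydroxyl bond? The calculation finds O6-H6 measuring 0.98 Å in the reactant and O6-H6 measuring 1.36 Å at the transition state. The forecast of 1.25 Å for O6-H6 is 0.11 Å shorter than the calculated value and counts as a hit.

What of the remaining two bonds? The carbon-carbon bond appears as C8-C4 measuring 1.54 Å in the reactant and C8-C4 measuring 2.02 Å at the transition state. The new bond between the hydrogens shows H6-H4 measuring 0.89 Å, beside H6-H4 measuring 0.75 Å in the products' complex.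

How far has each bond changed at the saddle point? In bond order, C4-H4 has made 66% of its change in bond order at the transition state, and O6-H6 has made 60% of its change in bond order. Likewise C8-C4 has made 54% of its change in bond order, and H6-H4 has made 53% of its change in bond order. On average the four forming and breaking bonds stand at 58% of their change in bond order. The same analysis yields a synchronicity of 0.95 at the transition state. As to where the saddle point lies between the two sides, the blind forecast that the transition state would be central holds: this is a central transition state.

How do the energies come out? The computed balance of the step is a reaction energy of 28.9 kcal/mol. The way back has a 28.1 kcal/mol reverse barrier above the products' complex. In the forward direction there is a 57.0 kcal/mol barrier above the reactant. For this height, the blind forecast of 70.0 kcal/mol for the barrier lies 13.0 kcal/mol over the calculated value. A second calculation, at the more reliable ωB97M-V/def2-TZVP//B3LYP-D3(BJ)/def2-SVP, gives this step a forward barrier of 70.4 kcal/mol and a reaction energy of +34.2 kcal/mol.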